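I start from the groups on the reacting atoms, as drawn: `O=C1CC[N+:1](=[CH2:9])[N-:5]1.C[C:7]#[C:4]c1cccc(F)c1>>C[C:7]1=[C:4](c2cccc(F)c2)[N:5]2C(=O)CC[N:1]2[CH2:9]1`. N1 carries the positive charge and the bare methylene C9. N5 carries the negative charge and sits beside the ring carbonyl. C7 carries a methyl group. C4 carries the fluorophenyl ring, with the fluorine meta. The left partner holds a five-membered ring.

I commit to the bond changes. C9-C7 forms. N5-C4 forms. C9-N1 drops to a single bond. C7-C4 drops to a double bond. The product holds a new five-membered ring.

The step drawn here, read from left to right, is a 1,3-dipolar cycloaddition of an azomethine imine to an alkyne.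

Now the blind forecast, made from the structures alone. The forecaster thought that delocalization into the carbonyl would stabilize the dipole. The forecaster reasoned that the ring would keep the distortion cost of the dipole down. The forecaster reasoned that an internal alkyne would cost more to bend than a terminal one. The forecaster argued that the aryl group would lower the frontier orbital of the alkyne and help N5 reach C4. The forecaster judged the meta fluorine too remote to change much. The forecaster reasoned that two new sigma bonds and a carbon-carbon double bond should outweigh the pi bonds lost. It reasoned that losing the delocalization of the dipole would temper that gain.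

Before any energy, I fix the convention: energies are given in electronic energy at ωB97M-V/def2-TZVP//B3LYP-D3(BJ)/def2-SVP in the gas phase and a barrier is counted from the separated molecules, unless something else is named. The calculation finds an 11.6 kcal/mol barrier above the separated molecules, in electronic energy at ωB97M-V/def2-TZVP//B3LYP-D3(BJ)/def2-SVP in the gas phase. Concerning the height, the blind forecast of 15.0 kcal/mol for the barrier in electronic energy above the separated molecules at ωB97M-V/def2-TZVP//B3LYP-D3(BJ)/def2-SVP in the gas phase turned out 3.4 kcal/mol too high.

I walk through the kinds of energy one at a time. Next stands a 12.6 kcal/mol barrier above the separated molecules, in electronic energy with zero-point energy at ωB97M-V/def2-TZVP//B3LYP-D3(BJ)/def2-SVP in the gas phase. Then comes a 12.2 kcal/mol barrier above the separated molecules, in enthalpy at ωB97M-V/def2-TZVP//B3LYP-D3(BJ)/def2-SVP in the gas phase.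

The free energy of activation is the difference in Gibbs free energy between the transition state and the reactants, at a chosen temperature and standard state.

I now have a 26.4 kcal/mol barrier above the separated molecules, in free energy (harmonic, 1 atm) at ωB97M-V/def2-TZVP//B3LYP-D3(BJ)/def2-SVP in the gas phase. Treating the low modes differently brings a 26.8 kcal/mol barrier above the separated molecules, in free energy (low modes after Grimme, 1 atm) at ωB97M-V/def2-TZVP//B3LYP-D3(BJ)/def2-SVP in the gas phase. Changing the standard state brings a 24.5 kcal/mol barrier above the separated molecules, in free energy (harmonic, 1 M) at ωB97M-V/def2-TZVP//B3LYP-D3(BJ)/def2-SVP in the gas phase. The remaining combination is a 24.9 kcal/mol barrier above the separated molecules, in free energy (low modes after Grimme, 1 M) at ωB97M-V/def2-TZVP//B3LYP-D3(BJ)/def2-SVP in the gas phase.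

Now I move the zero. The two partners can also start as a pair at the reactant end of the path. That start carries a 20.4 kcal/mol barrier above the complex of the two partners, in electronic energy at ωB97M-V/def2-TZVP//B3LYP-D3(BJ)/def2-SVP in the gas phase. It also carries a 23.2 kcal/mol barrier above the complex of the two partners, in free energy (harmonic, 1 M) at ωB97M-V/def2-TZVP//B3LYP-D3(BJ)/def2-SVP in the gas phase.

How far apart do the two zeros lie? Counted from the complex of the two partners the barrier in electronic energy at B3LYP-D3(BJ)/def2-SVP in the gas phase is 10.5 kcal/mol higher than counted from the separated molecules. Keep basis-set superposition in mind: with a double-zeta basis, partners that sit close use each other's basis functions, so the complex and the saddle point both come out a few kcal/mol too low relative to the separated molecules.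

Now I follow the step to where it leads. The path ends with a -47.2 kcal/mol reaction energy between the minima at the two ends of the path, in electronic energy at ωB97M-V/def2-TZVP//B3LYP-D3(BJ)/def2-SVP in the gas phase. The same ends also show a -46.6 kcal/mol reaction energy between the minima at the two ends of the path, in electronic energy at B3LYP-D3(BJ)/def2-SVP in the gas phase. The two sides have a -56.0 kcal/mol reaction energy between the separate, relaxed molecules of the two sides, in electronic energy at ωB97M-V/def2-TZVP//B3LYP-D3(BJ)/def2-SVP in the gas phase. The blind forecast of -45.0 kcal/mol for the reaction energy in electronic energy between the separate, relaxed molecules of the two sides at ωB97M-V/def2-TZVP//B3LYP-D3(BJ)/def2-SVP in the gas phase turned out 11.0 kcal/mol too high.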